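In `O=[S@@:4](c1ccco1)[O:2][CH2:3][CH:1]=[CH2:7]>>O=[S@:4](c1ccco1)([CH2:7][CH:1]=[CH2:3])=[O:2]`, the sulfur S4 of the reactant carries three groups as drawn: an oxygen double-bonded to it, a furan ring joined through the ring carbon next to the furan oxygen, and O2, a singly bonded oxygen. O2 is bonded to the methylene carbon C3, C3 is joined to the alkene carbon C1, and C1 is double-bonded to the terminal methylene carbon C7. S4 is drawn as a stereocentre. The step drawn here, read from left to right, is a [2,3] rearrangement of an allyl sulfinate to an allyl sulfone. The reacting atoms are S4, O2, C3, C1 and C7. C3-O2 breaks. C7-S4 forms, joining the other end of the allyl chain to the sulfur. O2-S4 rises to a double bond. C7-C1 drops to a single bond, and C1-C3 rises to a double bond. At the saddle point these reacting atoms form a ring of five atoms. The sulfone `[CH2:3]=[CH:1][CH2:7][S:4](=O)(=[O:2])c1ccco1` has a sulfur bearing two double-bonded oxygens, the furan ring and C7; C7 is now a methylene carbon on sulfur, and C3 is the terminal methylene carbon of a new alkene. Measured from the reactant at its lowest located minimum, the two barriers share one level, B3LYP-D3(BJ)/def2-SVP in the gas phase, which also gave geometries and harmonic frequencies; in this class one molecule passes through the saddle point. To the electronic barrier is added the change in zero-point energy, the energy that a molecule's vibrations keep even at absolute zero. With zero-point energy the barrier of this step reads 37.0 kcal/mol, in electronic energy 38.1 kcal/mol: they differ by the correction, -1.1 kcal/mol. The class is counted over 48 steps: their median correction is -1.1 kcal/mol, and four in five of them fall between -1.4 kcal/mol and -0.9 kcal/mol; the step told here lies inside that range. With only the electronic barrier of a further step in hand: take off 1.1 kcal/mol, keep 0.3 kcal/mol as margin; at least four of five counted steps lay inside. On this step the rule predicts 37.0 kcal/mol, the calculation finds 37.0 kcal/mol, 0.0 kcal/mol away, inside the margin.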